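Question: what barrier and what reaction energy do three levels of theory give for the step `COC(OC)[C:4]1=[C:2](C(F)(F)F)[C@@H:5]2CC[C@H:3]1[C:6]2=[O:7]>>COC(OC)[C:4]1=[CH:3]CC[CH:5]=[C:2]1C(F)(F)F.[C-:6]#[O+:7]`?

Two bonds have to break, C5-C6 and C3-C6, and no bond between separate atoms has to form. Both of them end at C6, the carbonyl carbon, which bridges C3 and C5 across a six-membered ring that also holds C2, C4 and two methylene carbons. C2 bears the trifluoromethyl group and C4 the dimethoxymethyl group. The rest is a change of bond order: C5-C2 rises to a double bond, C4-C3 rises to a double bond, C2-C4 drops to a single bond, and C6-O7 rises to a triple bond. What leaves is carbon monoxide, and what stays is a six-membered ring with two double bonds.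

The step drawn here, read from left to right, is a cheletropic loss of carbon monoxide from a cyclic ketone to a diene.

The saddle point and the minima on both sides were optimised at B3LYP-D3(BJ)/def2-SVP, and each other level is a single point on those geometries. That leaves three questions. How high is the barrier at the level of the geometry? What do the two other levels give on the same structures? How far does each of those barriers lie from the first?

What follows is electronic energy at B3LYP-D3(BJ)/def2-SVP in the gas phase wherever nothing else is named, with each barrier counted from the reactant at its lowest located minimum. Passing the saddle point costs a 34.5 kcal/mol barrier in electronic energy above the reactant at its lowest located minimum at B3LYP-D3(BJ)/def2-SVP in the gas phase. On the same structures, the first single point gives a 34.4 kcal/mol barrier in electronic energy above the reactant at its lowest located minimum at B3LYP/6-31G(d)//B3LYP-D3(BJ)/def2-SVP in the gas phase. The second single point gives a 41.2 kcal/mol barrier in electronic energy above the reactant at its lowest located minimum at ωB97X-D/def2-TZVP//B3LYP-D3(BJ)/def2-SVP in the gas phase.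

Now the two ends of the step. The loss of carbon monoxide comes with an 11.1 kcal/mol reaction energy in electronic energy between the separate, relaxed molecules of the two sides at B3LYP-D3(BJ)/def2-SVP in the gas phase. The first single point assigns it a 7.6 kcal/mol reaction energy in electronic energy between the separate, relaxed molecules of the two sides at B3LYP/6-31G(d)//B3LYP-D3(BJ)/def2-SVP in the gas phase. The second single point assigns it an 11.5 kcal/mol reaction energy in electronic energy between the separate, relaxed molecules of the two sides at ωB97X-D/def2-TZVP//B3LYP-D3(BJ)/def2-SVP in the gas phase.

Now the distance between the levels, taken in the same order. For the first single point, going from B3LYP-D3(BJ)/def2-SVP to B3LYP/6-31G(d)//B3LYP-D3(BJ)/def2-SVP, in electronic energy in the gas phase, moves the barrier, counted from the reactant at its lowest located minimum, by 0.1 kcal/mol, which counts as about the same. For the second, going from B3LYP-D3(BJ)/def2-SVP to ωB97X-D/def2-TZVP//B3LYP-D3(BJ)/def2-SVP, in electronic energy in the gas phase, raises the barrier, counted from the reactant at its lowest located minimum, by 6.8 kcal/mol.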